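Student: What does the barrier of this rearrangement come to when the level of theory is changed?

Tutor: Begin with the bonds. In `N#CO[C@H:9]([CH:5]=[CH2:1])[O:12][c:4]1[cH:6][cH:8][cH:10][cH:2][cH:3]1` the bond C6-C1 forms, and the bond O12-C9 breaks. C1 is the methylene end of the vinyl group, C6 is a ring carbon next to C4, and C4 carries the ether oxygen O12. C9 bears both O12 and the cyanate group. Read the chain of reacting atoms from the drawing: C1, C5, C9, O12, C4, C6. Around that chain the drawn bonds shift. C9-C5 rises to a double bond and C5-C1 drops to a single bond. C4-O12 rises to a double bond, which gives the ketone of `N#CO/[CH:9]=[CH:5]/[CH2:1][C@H:6]1[C:4](=[O:12])[CH:3]=[CH:2][CH:10]=[CH:8]1`. The benzene ring of the starting ether is drawn in the product as a cyclohexadienone whose C6 now carries a hydrogen and the new side chain. At the saddle point the reacting atoms take a boat shape.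

Two questions are open. How high is the climb to that saddle point? And what does each other level make of it, when the structures are left as they were optimised? A convention comes before any energy: unless something else is named, an energy here is an electronic energy at B3LYP-D3(BJ)/def2-SVP in the gas phase, and a barrier is counted from the reactant at its lowest located minimum. For the geometry's own level the result is a barrier of 39.8 kcal/mol in electronic energy above the reactant at its lowest located minimum at B3LYP-D3(BJ)/def2-SVP in the gas phase. Across the step, the same level has a reaction energy in electronic energy between the separate, relaxed molecules of the two sides at B3LYP-D3(BJ)/def2-SVP in the gas phase that comes to 13.8 kcal/mol.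

Now take the other levels by name. Single points on the same structures yield a barrier of 47.6 kcal/mol in electronic energy above the reactant at its lowest located minimum at M06-2X/6-311+G(d,p)//B3LYP-D3(BJ)/def2-SVP in the gas phase. As a shift, going from B3LYP-D3(BJ)/def2-SVP to M06-2X/6-311+G(d,p)//B3LYP-D3(BJ)/def2-SVP, in electronic energy in the gas phase, raises the barrier, counted from the reactant at its lowest located minimum, by 7.7 kcal/mol. With the other basis set the number is a barrier of 48.6 kcal/mol in electronic energy above the reactant at its lowest located minimum at M06-2X/def2-TZVP//B3LYP-D3(BJ)/def2-SVP in the gas phase, and going from B3LYP-D3(BJ)/def2-SVP to M06-2X/def2-TZVP//B3LYP-D3(BJ)/def2-SVP, in electronic energy in the gas phase, raises the barrier, counted from the reactant at its lowest located minimum, by 8.8 kcal/mol. Next in the row stands a barrier of 42.1 kcal/mol in electronic energy above the reactant at its lowest located minimum at PBE0-D3(BJ)/def2-TZVP//B3LYP-D3(BJ)/def2-SVP in the gas phase. Here going from B3LYP-D3(BJ)/def2-SVP to PBE0-D3(BJ)/def2-TZVP//B3LYP-D3(BJ)/def2-SVP, in electronic energy in the gas phase, raises the barrier, counted from the reactant at its lowest located minimum, by 2.2 kcal/mol. For the next level, going from B3LYP-D3(BJ)/def2-SVP to ωB97M-V/def2-TZVP//B3LYP-D3(BJ)/def2-SVP, in electronic energy in the gas phase, raises the barrier, counted from the reactant at its lowest located minimum, by 8.5 kcal/mol. For the remaining one, going from B3LYP-D3(BJ)/def2-SVP to ωB97X-D/6-311+G(d,p)//B3LYP-D3(BJ)/def2-SVP, in electronic energy in the gas phase, raises the barrier, counted from the reactant at its lowest located minimum, by 6.2 kcal/mol.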